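`C1CC1[C:6]#[N+:1][O-:9].CO[C:7]#[CH:3]`

Look first at what sits next to the reacting atoms. A cyclopropyl group is attached to C6, which is triple-bonded to N1, and N1 carries O9. A methoxy group is attached to C7, and the other end of that triple bond, C3, carries a hydrogen. Here is the step as drawn: `C1CC1[C:6]#[N+:1][O-:9].CO[C:7]#[CH:3]>>CO[c:7]1[o:9][n:1][c:6](C2CC2)[cH:3]1`.

The step drawn here, read from left to right, is a 1,3-dipolar cycloaddition of a nitrile oxide to an alkyne.

Which bonds must form? C6-C3 forms and O9-C7 forms, and the reacting atoms make a ring of five atoms at the transition state.

What would you expect from the structures alone? The forecaster reasoned that both linear partners would have to bend as the two new bonds form. It reasoned that the methoxy group would push electron density into the triple bond and polarise it. It expected this to match C3 to the electrophilic C6 and to lower the barrier against an unactivated alkyne. It judged that the cyclopropyl group would have little effect. The forecaster reasoned that two pi bonds would be exchanged for two new sigma bonds. It expected the ring product to make the step strongly exothermic. It thought that the methoxy group would hardly alter this.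

So how high is the barrier? Unless the sentence names something else, read every energy as electronic energy at ωB97M-V/def2-TZVP on geometries from B3LYP-D3(BJ)/def2-SVP in the gas phase and every barrier as measured from the separated molecules.

On that footing, the calculation finds a barrier of 12.4 kcal/mol above the separated molecules, in electronic energy at ωB97M-V/def2-TZVP//B3LYP-D3(BJ)/def2-SVP in the gas phase. The blind forecast of 11.0 kcal/mol for the barrier in electronic energy above the separated molecules at ωB97M-V/def2-TZVP//B3LYP-D3(BJ)/def2-SVP in the gas phase lies 1.4 kcal/mol under the calculated value and counts as a hit.

Now change the kind of energy, one move at a time. With the zero-point term you arrive at a barrier of 12.9 kcal/mol above the separated molecules, in electronic energy with zero-point energy at ωB97M-V/def2-TZVP//B3LYP-D3(BJ)/def2-SVP in the gas phase.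

What is the enthalpy of activation? It is the heat taken up at constant pressure on the way to the saddle point.

Next comes a barrier of 12.6 kcal/mol above the separated molecules, in enthalpy at ωB97M-V/def2-TZVP//B3LYP-D3(BJ)/def2-SVP in the gas phase. And free energy? The harmonic treatment yields a barrier of 24.4 kcal/mol above the separated molecules, in free energy (harmonic, 1 atm) at ωB97M-V/def2-TZVP//B3LYP-D3(BJ)/def2-SVP in the gas phase. Treat the low modes after Grimme and you read a barrier of 25.2 kcal/mol above the separated molecules, in free energy (low modes after Grimme, 1 atm) at ωB97M-V/def2-TZVP//B3LYP-D3(BJ)/def2-SVP in the gas phase. Change the standard state and the harmonic treatment comes to a barrier of 22.5 kcal/mol above the separated molecules, in free energy (harmonic, 1 M) at ωB97M-V/def2-TZVP//B3LYP-D3(BJ)/def2-SVP in the gas phase. The Grimme treatment then stands at a barrier of 23.3 kcal/mol above the separated molecules, in free energy (low modes after Grimme, 1 M) at ωB97M-V/def2-TZVP//B3LYP-D3(BJ)/def2-SVP in the gas phase.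

What if you keep the geometries and change the level? The barrier in electronic energy above the separated molecules in the gas phase, always with the saddle point and the minima on both sides as optimised at B3LYP-D3(BJ)/def2-SVP, comes to 7.8 kcal/mol at B3LYP-D3(BJ)/def2-SVP, 13.1 kcal/mol at M06-2X/6-311+G(d,p), 8.2 kcal/mol at PBE0-D3(BJ)/def2-SVP, 10.4 kcal/mol at PBE0-D3(BJ)/def2-TZVP and 12.4 kcal/mol at ωB97M-V/def2-TZVP.

Take the shifts one at a time. To begin, with B3LYP-D3(BJ)/def2-SVP as the reference, PBE0-D3(BJ)/def2-SVP//B3LYP-D3(BJ)/def2-SVP moves the barrier, counted from the separated molecules, by no more than 0.4 kcal/mol, in electronic energy in the gas phase: the two values count as about the same. Next, with B3LYP-D3(BJ)/def2-SVP as the reference, PBE0-D3(BJ)/def2-TZVP//B3LYP-D3(BJ)/def2-SVP gives a barrier, counted from the separated molecules, that is 2.6 kcal/mol higher, in electronic energy in the gas phase. Finally, with B3LYP-D3(BJ)/def2-SVP as the reference, M06-2X/6-311+G(d,p)//B3LYP-D3(BJ)/def2-SVP gives a barrier, counted from the separated molecules, that is 5.3 kcal/mol higher, in electronic energy in the gas phase.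

Where does the step lead? The path ends with a reaction energy that comes to -89.0 kcal/mol between the minima at the two ends of the path, in electronic energy at ωB97M-V/def2-TZVP//B3LYP-D3(BJ)/def2-SVP in the gas phase. The geometry's own level has a reaction energy that comes to -82.9 kcal/mol between the minima at the two ends of the path, in electronic energy at B3LYP-D3(BJ)/def2-SVP in the gas phase. You also meet a reaction energy that comes to -95.0 kcal/mol between the separate, relaxed molecules of the two sides, in electronic energy at ωB97M-V/def2-TZVP//B3LYP-D3(BJ)/def2-SVP in the gas phase. The blind forecast of -68.0 kcal/mol for the reaction energy in electronic energy between the separate, relaxed molecules of the two sides at ωB97M-V/def2-TZVP//B3LYP-D3(BJ)/def2-SVP in the gas phase lies 27.0 kcal/mol over the calculated value.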